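How does this step run, bond by bond: `N[C:4]1=NC[CH:6]1/[CH:8]=[N:3]/O>>N[C:4]1=NC[CH:6]=[CH:8][N:3]1O`?

Start with what is drawn. C4 carries an amino group and a double bond to the ring nitrogen. That nitrogen is joined through a methylene carbon to C6, and C6 is bonded back to C4. C6 also carries the side chain through C8, and C8 is double-bonded to N3, which bears a hydroxyl group. The reactant has a four-membered ring and the product a six-membered one. Across the arrow, N3-C4 forms, C4-C6 breaks, C8-C6 rises to a double bond and N3-C8 drops to a single bond.

What should happen, going by these groups? The forecaster reasoned that C4 would carry positive charge easily because two nitrogen lone pairs could stabilise it. It reasoned that the three atoms C6, C8 and N3 would take up the bonding pair of C4-C6 as a delocalised anion. The forecaster concluded that C4-C6 would stretch and break first and that N3 would reach C4 only afterwards. That picture should give one transition state on a path with two stages, bond breaking and then bond making. The forecaster judged that the transition state would be central, with C4-C6 largely broken and N3-C4 still long. The forecaster thought a shift of this kind costly in itself. It reasoned that opening the small ring and stabilising both fragments would lower the barrier.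

Now let us walk the path. Here energies are given in electronic energy at B3LYP-D3(BJ)/def2-SVP in the gas phase, unless something else is named, and a barrier is counted from the minimum at the reactant end of the path, and bond orders are Wiberg bond orders in the IAO basis and charges are IAO charges. Keep your eye on N3-C4 and C4-C6: at 2% of the stretch of the path in which the bonds change the electronic energy at B3LYP-D3(BJ)/def2-SVP in the gas phase is 26.6 kcal/mol above the minimum at the reactant end of the path, with N3-C4 at 2.29 Å (bond order 0.05), C4-C6 at 1.64 Å (0.92).

Where does the transition state lie? The transition state comes at 41% of the stretch of the path in which the bonds change. The climb to that point comes out as a barrier of 59.8 kcal/mol in electronic energy above the minimum at the reactant end of the path at B3LYP-D3(BJ)/def2-SVP in the gas phase. Beside it stands a barrier of 66.4 kcal/mol in electronic energy above the minimum at the reactant end of the path at ωB97M-V/def2-TZVP//B3LYP-D3(BJ)/def2-SVP in the gas phase. The blind forecast of 31.0 kcal/mol for the barrier in electronic energy above the minimum at the reactant end of the path at B3LYP-D3(BJ)/def2-SVP in the gas phase came out 28.8 kcal/mol too low. On position along the path, the blind forecast that the transition state would be central holds: judged by how far the bond changes have come, the transition state is central. At that saddle point, at the transition state, N3-C4 is less advanced than C4-C6.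

Do C4-C6 and N3-C4 change together or one after the other? The blind forecast that C4-C6 would change before N3-C4 along the path has the numbers leaning in its favour: they put C4-C6 ahead, though not by enough on every measure for a firm call. As for the profile, the forecast that the path would run in two stages does not hold: the path has a single stage.

Now look again at C4-C6 and N3-C4: at 52% of the stretch of the path in which the bonds change the electronic energy at B3LYP-D3(BJ)/def2-SVP in the gas phase is 56.3 kcal/mol above the minimum at the reactant end of the path, with N3-C4 at 2.03 Å (bond order 0.45), C4-C6 at 2.34 Å (0.17). The point at 52% of that stretch is not the path's end: its energy stands 74.0 kcal/mol above the minimum at the product end of the path. The calculation puts the step at a -17.7 kcal/mol reaction energy in electronic energy between the minima at the two ends of the path at B3LYP-D3(BJ)/def2-SVP in the gas phase.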